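Start with what sits on the reacting atoms, since all of it can be read straight off the drawing: `CO/[CH:8]=[CH:9]/C#N.C[C:6](=[O:4])[O:5][OH:3]>>CO[C@H:8]1[C@H:9](C#N)[O:3]1.C[C:6]([OH:4])=[O:5]`. As drawn, from left to right, this step is an epoxidation of an alkene by a peracid (the Prilezhaev reaction).

The alkene `CO/[CH:8]=[CH:9]/C#N` has two different ends. C8 carries a methoxy group and one hydrogen, C9 carries a cyano group and one hydrogen, and the methoxy and cyano groups stand trans across the C8-C9 double bond as drawn. The peracid `C[C:6](=[O:4])[O:5][OH:3]` has a methyl group on C6. That carbon is double-bonded to O4 and single-bonded to O5, O5 is joined to O3, and O3 carries H3. The chain therefore runs from a carbonyl carbon through two linked oxygens to a hydrogen.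

O3 is the atom that passes to the alkene. C8-O3 forms and C9-O3 forms, while C8-C9 drops to a single bond. O3 parts with both of its old neighbours: O3-O5 breaks and O3-H3 breaks. H3 finds a new partner on the same peracid, as H3-O4 forms. On C6 the two oxygens trade roles: C6-O4 drops to a single bond and O5-C6 rises to a double bond. The methoxy, cyano and methyl groups stay on their carbons.

What is new in the first product, `CO[C@H:8]1[C@H:9](C#N)[O:3]1`, is a three-membered ring of C8, C9 and O3, with C8 bearing the methoxy group and C9 the cyano group. The second product, `C[C:6]([OH:4])=[O:5]`, is acetic acid, with O4 now a hydroxyl oxygen holding the former H3 and O5 the carbonyl oxygen.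

Electronic energies in the gas phase, barriers from the separated molecules; both levels on geometries from B3LYP-D3(BJ)/def2-SVP. Between B3LYP-D3(BJ)/def2-SVP and ωB97M-V/def2-TZVP this step's barrier moves by +12.6 kcal/mol: from 16.2 kcal/mol to 28.8 kcal/mol. Among the 176 steps of its class computed alike the median move is +12.2 kcal/mol; between +10.9 kcal/mol and +13.4 kcal/mol lie eight of ten: this step lies inside that span. What to allow for on a next step of this class computed alike: 1.3 kcal/mol around the barrier at B3LYP-D3(BJ)/def2-SVP with the class's median added, as in eight of ten or more of these steps. For this step the sum is 28.4 kcal/mol and the barrier at ωB97M-V/def2-TZVP 28.8 kcal/mol: 0.4 kcal/mol apart, within the allowance; taken as it is, the barrier at B3LYP-D3(BJ)/def2-SVP misses that at ωB97M-V/def2-TZVP by 12.6 kcal/mol; this step is itself among the 176 steps counted.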